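Note to self, start from the drawing of `O=C1CO[C@H:9]2[CH2:7][C@@H:8]12>>O=C1CO[CH:9]=[C:8]1[CH3:7]`: the ketone carbon sits on C8 and the ring oxygen sits on C9. The steps of one class all share one pattern of changing bonds between the same elements; in this step a carbon-hydrogen bond forms, a carbon-carbon bond breaks, a carbon-hydrogen bond breaks and a carbon-carbon single bond becomes a double bond; the members are steps that start from one molecule, taken from two public data sets and computed anew. The class takes in which changing bonds share an atom and leaves out all else in a structure; in size the members go up to 10 non-hydrogen atoms. The reactant is bicyclic. A five-membered ring runs through the ketone carbon, a methylene carbon, the oxygen, C9 and C8, and a three-membered all-carbon ring shares the C9-C8 bond with it. C7 is the third corner of that three-membered ring, a methylene carbon bonded to C8 and C9. C8 has H8 as its one hydrogen, and its remaining neighbours are C7, C9 and the ketone carbon. C9 has one hydrogen, and its remaining neighbours are C7, C8 and the ether oxygen, whose other partner is the methylene next to the ketone carbon. Two bonds break: C8-H8 and C9-C7. One bond forms: C7-H8. C9-C8 rises to a double bond. At the saddle point H8, C7, C9 and C8 form a ring of four atoms. The product is a monocyclic five-membered ketone: C8 now bears a methyl group, C7, beside the ketone carbon, and C9 bears the ether oxygen and its hydrogen across the new double bond. B3LYP-D3(BJ)/def2-SVP, gas phase, for energies, geometries and harmonic frequencies alike; in this class one molecule passes through the saddle point, and both barriers count from the minimum at the reactant end of the path. The energy that vibrations keep at absolute zero, the zero-point energy, differs between starting point and saddle point: that difference is added to the electronic barrier. This step's barrier goes from 72.5 kcal/mol in electronic energy to 69.2 kcal/mol with zero-point energy: by -3.3 kcal/mol. -3.7 kcal/mol is the median correction over 270 of the class's steps, and -5.7 kcal/mol to -2.9 kcal/mol holds four in five of them; the step told here lies inside that range. Taking 3.7 kcal/mol off the electronic barrier of each of these steps gave the one with zero-point energy to within 2.0 kcal/mol in at least four cases in five: the margin to keep. For this step the median correction gives 68.8 kcal/mol, the computed barrier 69.2 kcal/mol: a gap of 0.4 kcal/mol, inside the margin.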